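Looking at `C[CH2:4][OH:9]` and `CC(C)[NH:1]O`, the forecaster thought at once that the alcohol should be a very poor source of an oxygen atom. The drawn change is this. O9 sits between C4 and H9 in the reactant and is bonded to N1 in the product `CC(C)[N@@H+:1](O)[O-:9]`. The former H9 is bonded to C4 in the other product, `C[CH3:4]`. Reading the four bonds off the structures: N1-O9 forms, C4-H9 forms, O9-H9 breaks, C4-O9 breaks.

The forecaster pictured C4, O9 and H9 as a tight triangle, with the lone pair on N1 expected to reach for O9. It reasoned that the carbon-oxygen bond would be costly to cleave and that the ethyl group should be a reluctant leaving group. The forecaster argued that moving a hydrogen between two directly bonded atoms would force an awkward three-membered arrangement. The forecaster judged the product side to be unfavourable as well, with a weak new nitrogen-oxygen bond and a carbon-hydrogen bond expected in exchange for two strong bonds. From a costly product and a forced geometry the forecaster concluded that the barrier should be very high.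

On the hydrogen, the forecaster expected H9 to be caught between its two partners. It thought that H9 would remain associated with O9 but clearly stretched, and that the contact to C4 would be well above a normal carbon-hydrogen bond. The forecaster reasoned that the heavy-atom cleavage of C4-O9 should account for the bulk of the climb. Putting advanced carbon-oxygen cleavage beside the unfavourable energetics, the forecaster concluded that the transition state would be late.

The RGD1 data set gives the saddle point and the energies: electronic energies at B3LYP-D3/TZVP in the gas phase, each side as the set optimised it, each molecule on its own. Ours, on the set's geometries, are the bond orders (Wiberg, IAO basis) and the IAO charges, at B3LYP-D3(BJ)/def2-SVP. The set assigned the saddle point to this reaction with a trained classifier, and it reports no path followed from it at a DFT level.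

Geometry comes before anything else in these notes, and the hydrogen is the place to look. On the side that H9 joins, the optimised saddle point has a C4-H9 distance of 1.31 Å at the transition state. The forecast of 1.45 Å for C4-H9 came out 0.14 Å too long, which counts as a hit. On the side that H9 leaves, the same structure shows an O9-H9 distance of 1.13 Å. For this second hydrogen contact, the forecast of 1.20 Å for O9-H9 came out 0.07 Å too long, which counts as a hit. The two heavy-atom contacts of O9 come out as a C4-O9 distance of 2.12 Å and an N1-O9 distance of 1.97 Å.

Next, how much of each bond's change is in place at the saddle point. For the two breaking bonds: C4-O9 has made 57% of its change in bond order, and O9-H9 has made 41% of its change in bond order. For the two forming bonds: C4-H9 has made 40% of its change in bond order, and N1-O9 has made 28% of its change in bond order. Within the triangle, at the transition state, O9-H9 is less advanced than C4-O9, and O9-H9 and C4-H9 are about equally far along at the transition state. Over the whole set, on average the four forming and breaking bonds stand at 42% of their change in bond order at the transition state. As to the look of the transition state, the blind forecast that the transition state would be late does not hold: the saddle point is central.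

Energies to finish. The two sides of the step differ by a 28.6 kcal/mol reaction energy. The way back has a reverse barrier of 53.1 kcal/mol above the separate products. In the forward direction the calculation finds a barrier above the separate reactants that comes to 81.7 kcal/mol. The blind forecast of 95.0 kcal/mol for the barrier came out 13.3 kcal/mol too high.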